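Notes to self, starting from the drawing: what sits on the reacting atoms. Take the cyclopropyl case as the template, `C1CC1[N+:8](=[CH2:9])[O-:5].C1C[CH:6]=[CH:2]1>>C1CC1[N:8]1[CH2:9][C@@H:2]2CC[C@@H:6]2[O:5]1`. C9 is a bare methylene end with no substituent. O5 carries the formal negative charge and has no other group on it. N8 sits between C9 and O5, carries the formal positive charge, and holds the one group that varies. The partner in all four members is cyclobutene, `[CH:6]1=[CH:2]CC1`, where C2 and C6 are the two alkene carbons of a four-membered ring, each with one hydrogen. Neither C2 nor C6 bears a substituent beyond the ring itself.

Two bonds form, C9-C2 and O5-C6. C2-C6 drops to a single bond, and so does C9-N8. The reacting atoms make a ring of five atoms at the transition state: C9, N8, O5, C6 and C2. The template product is `C1CC1[N:8]1[CH2:9][C@@H:2]2CC[C@@H:6]2[O:5]1`. There, N8 and O5 have lost their formal charges and the new five-membered ring shares C2 and C6 with the four-membered ring.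

Now what differs. Labels mean the same atoms in all four members, and only the group on N8 changes. That group touches neither C9 nor O5, and in every member the atom bonded to N8 is a carbon. Two kinds as drawn. In one kind that carbon belongs to a ring: the three-membered ring of `C=[N+]([O-])C1CC1` and the benzene ring of `C=[N+]([O-])c1ccccc1`. In the other kind it is a methylene that leads on to something: a terminal double bond in `C=CC[N+](=C)[O-]` and the ester group in `C=[N+]([O-])CC(=O)OC`.

What could one have guessed from this? Cyclobutene was thought to have a fairly high filled orbital, so the forecaster reasoned that the dipole should gain from being a somewhat better acceptor. The forecaster expected the (methoxycarbonyl)methyl group to pull electron density from N8 through its methylene and lower the empty orbital of the dipole, and it expected the lowest barrier there. The cyclopropyl group was expected to be a mild donor, with a barrier close to that of a plain alkyl case. The allyl group should behave like an ordinary alkyl substituent, since its remote double bond could not conjugate, and its barrier was expected just above the cyclopropyl one. The forecaster expected the phenyl group to conjugate with the dipole and stabilise the reactant, and it reasoned that part of this gain would be lost at the transition state, so the phenyl barrier should be the highest of the four.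

Ground rule for every energy below: unless the sentence names something else, read every energy as electronic energy at ωB97M-V/def2-TZVP on geometries from B3LYP-D3(BJ)/def2-SVP in the gas phase and every barrier as measured from the separated molecules.

On to the barriers. The blind forecast that the barriers would rise in the order the (methoxycarbonyl)methyl member, the cyclopropyl member, the allyl member and the phenyl member does not hold: in rising order of the barrier in electronic energy above the separated molecules at ωB97M-V/def2-TZVP//B3LYP-D3(BJ)/def2-SVP in the gas phase: the phenyl member, 7.5 kcal/mol; the (methoxycarbonyl)methyl member, 9.2 kcal/mol, and the allyl member, 10.2 kcal/mol, about the same; the cyclopropyl member, 11.5 kcal/mol. The series spans a range of 4.0 kcal/mol between the lowest and the highest value of the barrier in electronic energy above the separated molecules at ωB97M-V/def2-TZVP//B3LYP-D3(BJ)/def2-SVP in the gas phase in the series. The functional used for the geometries gives a range of 4.5 kcal/mol between the lowest and the highest value of the barrier in electronic energy above the separated molecules at B3LYP-D3(BJ)/def2-SVP in the gas phase in the series. With that same functional the phenyl member comes with a barrier for the phenyl member of 1.9 kcal/mol in electronic energy above the separated molecules at B3LYP-D3(BJ)/def2-SVP in the gas phase. Beside it stands a barrier for the cyclopropyl member of 6.4 kcal/mol in electronic energy above the separated molecules at B3LYP-D3(BJ)/def2-SVP in the gas phase.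

Next, the saddle points themselves, and a convention for them: by bond order is meant the Wiberg bond order in the IAO basis, by charge the IAO charge, at B3LYP-D3(BJ)/def2-SVP. The transition state is early in all four members. How long are the two new bonds there? In rising order of the length of C9-C2 at the transition state: the cyclopropyl member, 2.15 Å; the allyl member, 2.20 Å, and the (methoxycarbonyl)methyl member, 2.21 Å, and the phenyl member, 2.23 Å, about the same. For the other new bond, in rising order of the length of O5-C6 at the transition state: the allyl member, 2.18 Å, and the cyclopropyl member, 2.18 Å, and the (methoxycarbonyl)methyl member, 2.19 Å, about the same; the phenyl member, 2.23 Å.

What about the alkene carbon C2? The calculation has a charge of -0.17 e on C2 at the transition state of the phenyl member and a charge of -0.18 e on C2 at the transition state of the cyclopropyl member. The remaining two members show a charge of -0.19 e on C2 at the transition state of the allyl member and a charge of -0.18 e on C2 at the transition state of the (methoxycarbonyl)methyl member.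

Now the reaction energies. In rising order of the reaction energy in electronic energy between the separate, relaxed molecules of the two sides at ωB97M-V/def2-TZVP//B3LYP-D3(BJ)/def2-SVP in the gas phase: the phenyl member, -47.0 kcal/mol, and the (methoxycarbonyl)methyl member, -46.4 kcal/mol, about the same; the allyl member, -44.4 kcal/mol, and the cyclopropyl member, -43.7 kcal/mol, about the same. Does the reaction energy go along with the barrier here?

Among the four members, in every pair that differs in both, the lower barrier in electronic energy above the separated molecules at ωB97M-V/def2-TZVP//B3LYP-D3(BJ)/def2-SVP in the gas phase goes with the lower reaction energy between the separate, relaxed molecules of the two sides; in two further pairs the barrier differs though the reaction energy does not.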